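Start with what is drawn. The diene `C[C:3]1=[CH:1]C[CH:4]=[CH:9]1` is a five-membered ring in which C1, C3, C9 and C4 make up the four-carbon unit; a methyl group sits on C3, and a ring methylene joins C1 to C4. The partner `[CH2:8]=[CH:6]C(=O)OC` is an alkene, C6 and C8, with a methyl ester group on C6 and two hydrogens on C8. In the product `COC(=O)[C@H:6]1[CH2:8][C@@H:1]2C[C@H:4]1[CH:9]=[C:3]2C` the bonds C1-C8 and C4-C6 are new bonds. C3-C9 rises to a double bond, while C1-C3, C9-C4 and C8-C6 each drop to a single bond. The reacting atoms form a ring of six atoms at the transition state, which is endo and has the ester carbonyl group s-cis to the reacting C8-C6 double bond.

From the structures one would expect an easy climb. The forecaster reasoned that the ring already fixes the diene in the shape it needs, so that nothing should have to be paid for turning it. The forecaster thought that the ester group on C6 should make the alkene readier to take up electron density. It reasoned that the methyl group on C3 would help a shade and should get in nobody's way. For the overall energy the forecaster argued that two sigma bonds would replace two pi bonds, with nothing thermal to soften the release.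

A word on conventions before any energy: the level is ωB97M-V/def2-TZVP//B3LYP-D3(BJ)/def2-SVP in the gas phase and the energies are given in electronic energy, unless something else is named; a barrier is counted from the separated molecules. For this saddle point the calculation finds a barrier of 11.3 kcal/mol in electronic energy above the separated molecules at ωB97M-V/def2-TZVP//B3LYP-D3(BJ)/def2-SVP in the gas phase. On that height, the blind forecast of 14.0 kcal/mol for the barrier in electronic energy above the separated molecules at ωB97M-V/def2-TZVP//B3LYP-D3(BJ)/def2-SVP in the gas phase lies 2.7 kcal/mol over the calculated value. The blind forecast of -37.0 kcal/mol for the reaction energy in electronic energy between the separate, relaxed molecules of the two sides at ωB97M-V/def2-TZVP//B3LYP-D3(BJ)/def2-SVP in the gas phase lies 5.5 kcal/mol under the calculated value.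

That same saddle point carries other figures once the kind of energy is changed. Going from electronic energy to electronic energy with zero-point energy at B3LYP-D3(BJ)/def2-SVP in the gas phase raises the barrier, counted from the separated molecules, by 1.9 kcal/mol. The enthalpy of activation is the heat content of the transition state minus that of the starting molecules, thermal terms included. Here going from electronic energy to enthalpy at B3LYP-D3(BJ)/def2-SVP in the gas phase raises the barrier, counted from the separated molecules, by 1.1 kcal/mol. The harmonic treatment leads to a barrier of 26.3 kcal/mol in free energy (harmonic, 1 atm) above the separated molecules at ωB97M-V/def2-TZVP//B3LYP-D3(BJ)/def2-SVP in the gas phase. With the low modes handled differently and the standard state changed, one arrives at a barrier of 24.9 kcal/mol in free energy (low modes after Grimme, 1 M) above the separated molecules at ωB97M-V/def2-TZVP//B3LYP-D3(BJ)/def2-SVP in the gas phase.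

Next come other levels on unchanged geometries: with the saddle point and the minima on both sides kept as optimised at B3LYP-D3(BJ)/def2-SVP, the barrier in electronic energy above the separated molecules in the gas phase comes to 5.4 kcal/mol at B3LYP-D3(BJ)/def2-SVP, 10.8 kcal/mol at M06-2X/def2-TZVP, 11.3 kcal/mol at ωB97X-D/6-311+G(d,p), 9.1 kcal/mol at ωB97X-D/def2-SVP and 11.3 kcal/mol at ωB97M-V/def2-TZVP. Against the geometry's own level, in electronic energy in the gas phase, the change from B3LYP-D3(BJ)/def2-SVP to M06-2X/def2-TZVP//B3LYP-D3(BJ)/def2-SVP raises the barrier, counted from the separated molecules, by 5.4 kcal/mol. Solvent models come at the end, first acetonitrile: going from the gas phase to the SMD (solvation model based on density) continuum model of acetonitrile at B3LYP-D3(BJ)/def2-SVP, in electronic energy, raises the barrier, counted from the separated molecules, by 1.2 kcal/mol. For toluene, going from the gas phase to the SMD (solvation model based on density) continuum model of toluene at B3LYP-D3(BJ)/def2-SVP, in electronic energy, raises the barrier, counted from the separated molecules, by 1.3 kcal/mol.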